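One group is all that separates the two reactions: the methoxymethyl group of `COCCC=O` is replaced by the methoxycarbonyloxy group of `COC(=O)OCC=O`. The partner in both is the diene `C/[CH:2]=[CH:5]/[CH:8]=[CH:6]/C`. Written out with labels, the two reactions are `C/[CH:2]=[CH:5]/[CH:8]=[CH:6]/C.COCC[CH:9]=[O:4]>>COCC[C@H:9]1[C@@H:2](C)[CH:5]=[CH:8][C@@H:6](C)[O:4]1` and `C/[CH:2]=[CH:5]/[CH:8]=[CH:6]/C.COC(=O)OC[CH:9]=[O:4]>>COC(=O)OC[C@@H:9]1[C@H:2](C)[CH:5]=[CH:8][C@H:6](C)[O:4]1`. Two bonds form in each, C2-C9 and C6-O4, and the reacting atoms form a ring of six atoms in an endo transition state. In the same step, C9-O4 drops to a single bond, C2-C5 and C8-C6 each drop to a single bond, and C5-C8 rises to a double bond.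

Where exactly is the change? C9 is the carbonyl carbon and takes up one of the new bonds. The varied group hangs on the methylene carbon attached to C9, one atom out from the reacting atoms, and it carries none of the bonds that form.

A group in that position raises plain questions. Does it touch the barrier at all? If so, in which direction, and by how much? What has to be settled first is the yardstick: unless something else is named, barriers are counted from the separated molecules and given in electronic energy, in the gas phase, at ωB97M-V/def2-TZVP//B3LYP-D3(BJ)/def2-SVP. With that fixed, the barrier question has an answer, as in the calculation from the methoxymethyl member to the methoxycarbonyloxy member the barrier in electronic energy above the separated molecules at ωB97M-V/def2-TZVP//B3LYP-D3(BJ)/def2-SVP in the gas phase goes down by 4.2 kcal/mol, from 24.7 kcal/mol to 20.5 kcal/mol.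

A gap in energy names no bond, so the transition states have to be opened up, and here the bond orders are of Wiberg's kind, in the IAO basis and the charges are IAO charges, at B3LYP-D3(BJ)/def2-SVP. The new bond nearest the varied group is C2-C9, with C6-O4 at the oxygen as its partner. How do these two stand against each other in the member with the methoxycarbonyloxy group? At the transition state of the methoxycarbonyloxy member, C6-O4 is less advanced than C2-C9.

How evenly do the bonds change in each member? The synchronicity at the transition state of the methoxycarbonyloxy member, 0.79, is smaller than that at the transition state of the methoxymethyl member, 0.85. Where on the path does the saddle point lie? The transition state is central in both members.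

A sceptic still wants the overall progress and the charges on the four atoms that take up the new bonds. The two members are about the same in the mean share of their change in bond order that the two forming bonds have made, the charge on C2, the charge on C6, the charge on C9 and the charge on O4, all at the transition state.

Where does each step end? The reaction energy in electronic energy between the separate, relaxed molecules of the two sides at ωB97M-V/def2-TZVP//B3LYP-D3(BJ)/def2-SVP in the gas phase for the methoxycarbonyloxy member, -29.2 kcal/mol, is lower than that for the methoxymethyl member, -26.4 kcal/mol.

How much of the barrier gap hangs on the method behind the energies? For the reader's own comparison, the barrier in electronic energy above the separated molecules at B3LYP-D3(BJ)/def2-SVP in the gas phase for the methoxymethyl member, 20.2 kcal/mol, is higher than that for the methoxycarbonyloxy member, 14.3 kcal/mol.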